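`c1coc(/[CH:3]=[CH:6]/[CH:5]=[CH2:8])c1.O=C[C:9](F)=[CH2:7]`

One group separates these two cycloadditions: the substituent on C3 of the diene is a 2-furyl ring in one member and a methyl group in the other. The 2-furyl member is drawn as `c1coc(/[CH:3]=[CH:6]/[CH:5]=[CH2:8])c1.O=C[C:9](F)=[CH2:7]>>O=C[C@@:9]1(F)[CH2:8][CH:5]=[CH:6][C@H:3](c2ccco2)[CH2:7]1`, and the methyl member as `C/[CH:3]=[CH:6]/[CH:5]=[CH2:8].O=C[C:9](F)=[CH2:7]>>C[C@H:3]1[CH:6]=[CH:5][CH2:8][C@:9](F)(C=O)[CH2:7]1`. The dienophile `[CH2:7]=[C:9](F)C=O` is the same in both, with fluorine and the formyl group on C9.

Reading the labels, two bonds form: C8-C9 at the unsubstituted end of the diene and C3-C7 at the substituted end. C5-C6 rises to a double bond, C8-C5 and C6-C3 drop to single bonds, C9-C7 drops to a single bond, and a six-membered ring closes. The varied group sits directly on C3, an atom that gains a bond.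

Two things are open. What does replacing methyl by 2-furyl do to the barrier? And at the transition state, which of the new bonds answers to the change: the one at C3, or the one at the opposite end of the diene?

What follows is electronic energy at ωB97M-V/def2-TZVP on geometries from B3LYP-D3(BJ)/def2-SVP in the gas phase, with each barrier counted from the separated molecules, wherever nothing else is named. For this pair of dienes, from the methyl member to the 2-furyl member the barrier in electronic energy above the separated molecules at ωB97M-V/def2-TZVP//B3LYP-D3(BJ)/def2-SVP in the gas phase goes up by 1.1 kcal/mol, from 17.5 kcal/mol to 18.6 kcal/mol.

The transition states come next, each taken bond by bond. By bond order is meant the Wiberg bond order in the IAO basis, at B3LYP-D3(BJ)/def2-SVP. The place to begin is the substituted carbon, where the group stands. How long is C3-C7 in each member? C3-C7 at the transition state of the 2-furyl member, 2.15 Å, is longer than that bond at the transition state of the methyl member, 2.08 Å. And how much of its change in bond order has this bond made? On this count, the share of its change in bond order that C3-C7 has made at the transition state of the methyl member, 45%, and that at the transition state of the 2-furyl member, 42%, are about the same.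

Then C8-C9 is the bond to ask about, at the opposite terminus from the varied group. How long is it, and how far has it come? C8-C9 at the transition state of the 2-furyl member, 2.31 Å, is shorter than that bond at the transition state of the methyl member, 2.46 Å. In bond order, the share of its change in bond order that C8-C9 has made at the transition state of the methyl member, 24%, is smaller than that at the transition state of the 2-furyl member, 31%.

Within each member, the two new bonds can also be set against each other. C8-C9 at the transition state of the methyl member, 2.46 Å, is longer than C3-C7, 2.08 Å, and C3-C7 is further along than C8-C9 at the transition state of the methyl member. For the 2-furyl member, C8-C9 at the transition state of the 2-furyl member, 2.31 Å, is longer than C3-C7, 2.15 Å. On the position of the saddle point along the path, the transition state is early in both members.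

As for where the step ends, the reaction energy in electronic energy between the separate, relaxed molecules of the two sides at ωB97M-V/def2-TZVP//B3LYP-D3(BJ)/def2-SVP in the gas phase for the 2-furyl member, -43.4 kcal/mol, is higher than that for the methyl member, -47.0 kcal/mol. For the pair of barriers, one comparison remains: the barrier in electronic energy above the separated molecules at B3LYP-D3(BJ)/def2-SVP in the gas phase for the 2-furyl member, 13.4 kcal/mol, is higher than that for the methyl member, 10.9 kcal/mol.

And the C8-C9 distance at the transition state: does it go along with the barrier here?

In this pair the lower barrier in electronic energy above the separated molecules at ωB97M-V/def2-TZVP//B3LYP-D3(BJ)/def2-SVP in the gas phase goes with the longer C8-C9 distance at the transition state.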